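A: How high is the barrier when this ring leaves its chair?

B: Begin with the drawing. `O=C1C[C@@H:5]([N:8]2[CH2:1][CH2:2][CH:6]([CH2:3]c3ccccc3)[CH2:4][CH2:7]2)C(=O)N1c1ccc(F)cc1`

A: Which atoms take part in the motion?

B: The moving part is the six-membered ring C1-C2-C6-C4-C7-N8, closed by the bond N8-C1. On C6 sits C3, the methylene carbon of a benzyl group. On N8 sits C5, a member of a five-membered ring that holds two carbonyl groups and a second nitrogen. That second nitrogen bears a phenyl ring with fluorine at the far position.

A: Where do the numbers come from?

B: Energies and coordinates were taken from OrbMol v2 (a neural network potential).

A: And what kind of step is this?

B: The step is a piperidine ring passing out of its chair.

A: Which chair does the path leave, and where does it arrive?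

B: The chair is the one in which C3 on C6 is axial and C5 on N8 is equatorial. A chair with an axial group need not be the lower of the ring's two chairs. The ring starts as a chair and finishes as a boat-like form.

A: What did the forecast say?

B: The forecaster began from the familiar cost of taking a saturated six-membered ring out of its chair. It reasoned that swapping a carbon for nitrogen eased the torsions a little and trimmed both the crest and the end point. It took the benzyl carbon C3 to be crowded by the axial hydrogens on C1 and C7, and judged that leaving the chair relieved part of that crowding, with the end point gaining more than the crest. It thought the ring on N8 stayed pseudo-equatorial at little cost, with N8 free to adjust its pyramid. A weak contact between the phenyl ring and the ring hydrogens at the start was held to offset some of the relief. It settled on a barrier a little under the parent value and an end point well above the start.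

A: And the calculation?

B: Barriers start from the starting minimum, in gas-phase electronic energy. The path crosses a saddle point 9.0 kcal/mol above the start. The path was traced from a single starting conformer. For the barrier the guess stood at 9.3 kcal/mol, 0.3 kcal/mol too high.

A: What about the far end?

B: The second minimum sits 2.8 kcal/mol above the first. On end minus start the forecaster offered 4.0 kcal/mol, which is 1.2 kcal/mol too high. That leaves 6.2 kcal/mol for the reverse step.

A: What does the ring look like at the crest?

B: At the transition state the ring's puckering amplitude comes to 0.57 Å; it is 0.56 Å in the chair and 0.77 Å in the boat-like form. The angle sum at N8 reads 338° at the transition state, against about 335° in the chair and about 340° in the boat-like form.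

A: What stands behind these energies?

B: The potential approximates ωB97M-V with def2-TZVPD.

A: Does the path carry on to the other chair?

B: This is the first leg of a ring inversion; the way on to the other chair was not computed.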